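In `C[CH:4](C)[C:1](C)(C)[N+:8](C)(C)[O-:7]>>C[C:4](C)=[C:1](C)C.C[N:8](C)[OH:7]`, the bond H4-O7 has to be made, and the bonds H4-C4 and C1-N8 have to be broken. The step drawn here, read from left to right, is a Cope elimination. The reactant `C[CH:4](C)[C:1](C)(C)[N+:8](C)(C)[O-:7]` is one neutral molecule, a tertiary amine oxide, and no other reagent is drawn. Its nitrogen N8 carries a formal positive charge and bears two methyl groups, the oxygen O7 and the carbon C1. O7 is bonded to N8 alone and carries the formal negative charge. C1 is a quaternary carbon: besides N8, it bears two methyl groups and C4. C4 bears two methyl groups, C1 and a single hydrogen, H4. The methyl groups on C1 also carry hydrogens, but the hydrogen transferred in the reaction is the one on C4. Reading along the atoms, O7 is joined to N8, N8 to C1, C1 to C4 and C4 to H4, so the oxygen and the hydrogen that must bond stand at the two ends of a chain of five atoms. H4-C4 breaks and H4-O7 forms, which carries H4 from the carbon to the oxygen. In the same step C1-N8 breaks, and this divides the molecule into two fragments, while C4-C1 rises to a double bond. The products are the alkene `C[C:4](C)=[C:1](C)C`, whose new double bond joins two carbons that each bear two methyl groups, and the hydroxylamine `C[N:8](C)[OH:7]`, whose new bond H4-O7 gives a hydroxyl group on N8, with N8 and O7 both formally neutral. The geometries come from B3LYP-D3(BJ)/def2-SVP; the barriers, electronic energies in the gas phase, count from the reactant at its lowest located minimum. The barrier of this step: 13.9 kcal/mol at B3LYP-D3(BJ)/def2-SVP; 15.9 kcal/mol at B3LYP-D3(BJ)/def2-TZVP; the move, +2.0 kcal/mol. Of its class 58 steps are computed alike: for them that move has a median of +2.9 kcal/mol, and eight of ten lie between +1.7 kcal/mol and +3.7 kcal/mol: this step lies inside that span. For a next step of this class computed alike: add the class's median to the barrier at B3LYP-D3(BJ)/def2-SVP and allow for 1.2 kcal/mol: so near the sum came to the barrier at B3LYP-D3(BJ)/def2-TZVP in eight of ten or more of these steps. On this step itself 13.9 kcal/mol with the median added gives 16.8 kcal/mol, 0.9 kcal/mol from the 15.9 kcal/mol at B3LYP-D3(BJ)/def2-TZVP: within that allowance. On the same geometries the more reliable ωB97M-V/def2-TZVP gives this step a barrier of 24.5 kcal/mol.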